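Notes to self on this step: `N#Cc1cccc([N:4]=[N+:2]=[N-:7])c1.N#C/[CH:8]=[CH:9]\C#N>>N#Cc1cccc([N:4]2[N:2]=[N:7][C@@H:9](C#N)[C@H:8]2C#N)c1`.

On seeing the structures, the forecaster thought that the two new bonds would form in a single transition state. The step drawn here, read from left to right, is a 1,3-dipolar cycloaddition of an azide to an alkene. Partner A is `N#Cc1cccc([N:4]=[N+:2]=[N-:7])c1`, which bears N2, N4 and N7, and partner B is `N#C/[CH:8]=[CH:9]\C#N`, which bears C8 and C9.

Reading the drawing first: N4 carries the aryl ring, and that ring has a cyano group of its own at the meta position. N2 is the central nitrogen and N7 the terminal one. C8 and C9 are the two alkene carbons, and each of them carries one cyano group, cis to the other. In the product N4 is bonded to C8 and N7 to C9, and the ring N4, N2, N7, C9, C8 has five atoms. C8-C9 drops to a single bond, and so does N4-N2.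

Back to the forecast. The forecaster reasoned that the two cyano groups of partner B would pull its empty orbital down strongly. The filled orbital of partner A should then do the main work against that empty orbital. That filled orbital was thought to have its larger coefficient on N4, so N4 should engage its carbon more tightly. With a symmetric partner B, any difference between the two forming bonds should come from partner A alone. The forecaster concluded that N4-C8 would be noticeably shorter than N7-C9 at the transition state. The forecaster argued that partner A would have to bend and partner B to pyramidalize before the bonds were well formed. It reasoned that this cost would set the barrier above the complex of the two partners. The strongly lowered empty orbital of partner B should keep that cost in check. The forecaster pictured a geometry with the bonds partly formed and partner A partly bent. That would put the transition state roughly midway between the reactants and the product.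

Everything up to here is structure and expectation; the numbers start now, geometry ahead of energy.

The saddle point is a true one, with a single imaginary frequency of 388i cm-1. The optimised structure has N4-C8 at 2.06 Å at the transition state. The forecast of 2.10 Å for N4-C8 proved 0.04 Å too long, which counts as a hit. The partner bond at the other end of the dipole comes with N7-C9 at 2.03 Å. The forecast of 2.30 Å for N7-C9 proved 0.27 Å too long. For scale, the closed ring has N4-C8 at 1.47 Å at the product end of the path beside N7-C9 at 1.50 Å. The motion across the saddle point splits like this: N4-C8 makes up 42% of the stretching of the two forming bonds in the imaginary mode, and N7-C9 makes up 58% of the stretching of the two forming bonds in the imaginary mode.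

A note on terms for the bonding: by bond order is meant the Wiberg bond order in the IAO basis, by charge the IAO charge, at B3LYP-D3(BJ)/def2-SVP. The bond order of N4-C8 at the transition state, 0.39, and that of N7-C9, 0.44, are about the same. The bonds of the old framework stand at N4-N2 with a bond order of 1.37 at the transition state, C8-C9 with a bond order of 1.34 and N2-N7 with a bond order of 2.08. Progress in the new bonds comes next: N4-C8 has made 41% of its change in bond order, and N7-C9 has made 45% of its change in bond order. The two forming bonds have made 43% of their change in bond order on average. The blind forecast that the transition state would be central holds: this is a central transition state.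

Now the electrons. In the orbitals of the free partners, the gap from the HOMO of partner B to the LUMO of partner A at B3LYP-D3(BJ)/def2-SVP, 6.6 eV, is larger than the gap from the HOMO of partner A to the LUMO of partner B at B3LYP-D3(BJ)/def2-SVP, 3.8 eV. Charge moves across as well: partner A has given up 0.05 e of charge at the transition state, and partner B has taken up 0.05 e of charge at the transition state.

Energies last. Energies are given in enthalpy at ωB97M-V/def2-TZVP//B3LYP-D3(BJ)/def2-SVP in the gas phase and a barrier is counted from the complex of the two partners, unless something else is named. Getting the two partners into shape is the cost side of the saddle point, and the electronic distortion energy of partner A at B3LYP-D3(BJ)/def2-SVP in the gas phase, 24.7 kcal/mol, is larger than that of partner B, 11.3 kcal/mol. Against that cost stands an electronic interaction energy of -21.2 kcal/mol between the two distorted partners at the transition state at B3LYP-D3(BJ)/def2-SVP in the gas phase. Over the whole path the calculation gives a reaction energy of -13.5 kcal/mol in enthalpy between the minima at the two ends of the path at ωB97M-V/def2-TZVP//B3LYP-D3(BJ)/def2-SVP in the gas phase.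

Two barriers remain to note down. The cruder one is a barrier of 14.9 kcal/mol in electronic energy above the separated molecules at B3LYP-D3(BJ)/def2-SVP in the gas phase. The one to keep is a barrier of 23.3 kcal/mol in enthalpy above the complex of the two partners at ωB97M-V/def2-TZVP//B3LYP-D3(BJ)/def2-SVP in the gas phase. The blind forecast of 18.0 kcal/mol for the barrier in enthalpy above the complex of the two partners at ωB97M-V/def2-TZVP//B3LYP-D3(BJ)/def2-SVP in the gas phase proved 5.3 kcal/mol too low.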